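Notes to self on this step. The forecaster could see the structures, the bonds that change, the level and the medium; it could see no number from the calculation.

The reaction as drawn: `c1c(OC)[c:6](OC)[cH:2][c:9](C2C[C@@H](c3ccc(-n4cnc5c4cccc5)cc3)N(C(=O)C)N=2)c1.[CH3:3]>>O(C)[C:6]1=C(OC)C=C[C:9](C2C[C@@H](c3ccc(-n4cnc5c4cccc5)cc3)N(C(C)=O)N=2)[C@H:2]1[CH3:3]`.

As drawn, the step is an attack of a small carbon radical at a ring carbon of a six-membered aromatic ring.

Reading the drawing: C3 is the methyl carbon and carries the unpaired electron. C2 is a ring carbon bearing hydrogen, bonded to C9 and C6. C9 carries the five-membered ring with the carbon-nitrogen double bond, and C6 carries a methoxy group. C2-C3 forms, and C9-C2 and C2-C6 each drop to a single bond. In the product C2 holds C3 and a hydrogen, and the unpaired electron is drawn on C9.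

Now the forecast. The forecaster expected the new carbon-carbon sigma bond to pay for what the ring gives up, and it expected an early transition state. The forecaster reasoned from the electronic barrier that a small, nearly neutral methyl radical would meet at a benzene-like ring. The forecaster pictured the unpaired electron spread over C9, C6 and the ring carbon para to C2. It thought spin on C9 could reach into the carbon-nitrogen double bond of the side ring, and that this should trim the electronic barrier slightly. The methoxy group on C6 should give the spin some further donor help. The forecaster argued that joining two separate species would cost translational and rotational entropy, and that this would matter most for the free-energy barrier. The forecaster concluded that an early transition state should leave C2-C3 long.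

The measure is gas-phase free energy (298 K, 1 atm, low modes after Grimme), from the isolated molecules. Geometries and energies stem from the neural network potential OrbMol v2.

First, the height of the step. The calculation yields a barrier of 17.5 kcal/mol. The blind forecast of 16.0 kcal/mol for the barrier lay 1.5 kcal/mol too low. The path started from a single initial conformer.

For the step as a whole, the balance is a -4.7 kcal/mol reaction energy, between the separate, relaxed molecules of both sides.

The ring bonds at C2 come next, with C9-C2 at 1.40 Å at the start of the path and C2-C6 at 1.38 Å at the path's reactant end. Beside those stand C9-C2 at 1.43 Å at the saddle and C2-C6 at 1.40 Å at the saddle point. Then come C9-C2 at 1.50 Å at the product end and C2-C6 at 1.50 Å at the path's product end.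

The new bond remains, with C2-C3 of length 1.55 Å at the product end of the path. Against that stands C2-C3 at 2.20 Å in the transition state. The forecast of 2.30 Å for C2-C3 lay 0.10 Å too long. The potential imitates ωB97M-V in def2-TZVPD. The energy of the separated reactants was raised by four tenths of a kcal/mol, a correction fitted to DFT on steps of this kind.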